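Two molecules meet in this step, and their frontier orbitals are the place to begin: partner A is `O=C([C:3]#[N+:2][S-:9])C(F)(F)F`, which bears N2, C3 and S9, and partner B is `C[C:1](C)=[N:7]C(F)(F)F`, which bears C1 and N7. On the first of these molecules the calculation places the HOMO of partner A at -7.2 eV at B3LYP-D3(BJ)/def2-SVP and the LUMO of partner A at -3.6 eV at B3LYP-D3(BJ)/def2-SVP. The second has the HOMO of partner B at -7.7 eV at B3LYP-D3(BJ)/def2-SVP and the LUMO of partner B at -1.2 eV at B3LYP-D3(BJ)/def2-SVP.

What do the two make? The drawn reaction is `O=C(C(F)(F)F)[C:3]#[N+:2][S-:9].C[C:1](C)=[N:7]C(F)(F)F>>C[C:1]1(C)[S:9][N:2]=[C:3](C(=O)C(F)(F)F)[N:7]1C(F)(F)F`. The step drawn here, read from left to right, is a 1,3-dipolar cycloaddition of a nitrile sulfide to an imine. The product holds a five-membered ring. Two bonds form, C3-N7 and S9-C1. In the drawing C3-N2 drops to a double bond and N7-C1 drops to a single bond. C3 carries a carbonyl group with a trifluoromethyl group on it, C1 carries two methyl groups, and N7 carries a trifluoromethyl group. Three questions stand open. Which partner gives electrons? Do the two new bonds grow in step? What does the whole change cost?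

Take the electrons. Which pairing of filled and empty orbital lies closer? The gap from the HOMO of partner B to the LUMO of partner A at B3LYP-D3(BJ)/def2-SVP, 4.1 eV, is smaller than the gap from the HOMO of partner A to the LUMO of partner B at B3LYP-D3(BJ)/def2-SVP, 6.0 eV. Bond orders are Wiberg bond orders in the IAO basis and charges are IAO charges, at B3LYP-D3(BJ)/def2-SVP. Charge moves accordingly: partner B has given up 0.18 e of charge at the transition state.

Now the new bonds. The optimised saddle point has C3-N7 at 2.00 Å and S9-C1 at 3.14 Å at the transition state, and it carries a single imaginary frequency of 260i cm-1. At the other end of the path the ring shows C3-N7 measuring 1.41 Å at the product end of the path and S9-C1 measuring 1.89 Å.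

Which new bond has come further? The bond order of C3-N7 at the transition state, 0.34, is larger than that of S9-C1, 0.12. In terms of progress, C3-N7 has covered 32% of the way to its product bond order at the transition state, while S9-C1 has covered 12% of the way to its product bond order. Along the path S9-C1 lags behind C3-N7. What of the two old multiple bonds? The same structure holds C3-N2 with a bond order of 2.06 at the transition state and N7-C1 with a bond order of 1.64. Where on the path does this point lie? The path runs in one stage, and this is an early transition state.

Energies come next. The setting, unless another is named: electronic energy, PBE0-D3(BJ)/def2-SVP//B3LYP-D3(BJ)/def2-SVP, the gas phase, with a barrier measured from the separated molecules. What does it cost to bend each partner into shape? The electronic distortion energy of partner B at B3LYP-D3(BJ)/def2-SVP in the gas phase, 1.2 kcal/mol, is smaller than that of partner A, 12.9 kcal/mol. Set against this stands an electronic interaction energy of -15.8 kcal/mol between the two distorted partners at the transition state at B3LYP-D3(BJ)/def2-SVP in the gas phase.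

How high is the step? The calculation puts the saddle point at a barrier of 7.6 kcal/mol at PBE0-D3(BJ)/def2-SVP//B3LYP-D3(BJ)/def2-SVP in the gas phase, in electronic energy, above the complex of the two partners. The second figure for the same saddle point is a barrier of -2.3 kcal/mol at PBE0-D3(BJ)/def2-SVP//B3LYP-D3(BJ)/def2-SVP in the gas phase, in electronic energy, above the separated molecules. Counted from the separated molecules this barrier is negative: the two first bind to a complex 9.9 kcal/mol below them, and the saddle point still lies below where they started. One caution: in a basis of this size each partner borrows the other's basis functions once the two are close, which lowers the complex and the transition state by a few kcal/mol against the separated molecules (basis-set superposition).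

Where does the step end? The ring closes with a -46.7 kcal/mol reaction energy at PBE0-D3(BJ)/def2-SVP//B3LYP-D3(BJ)/def2-SVP in the gas phase, in electronic energy, between the separate, relaxed molecules of the two sides.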